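How does this borane add to the alkyne, and which bonds move in what order?

Let us take it patiently, and start from what the drawing shows: `C[C:3]#[CH:2].FC(F)O[BH:5]OC(F)F>>C[C:3](=[CH2:2])[B:5](OC(F)F)OC(F)F`. On the left, C3 carries a methyl group and is joined by a triple bond to C2, the terminal carbon, which holds one hydrogen of its own. Boron, B5, carries two difluoromethoxy groups, each bound through its oxygen, and one hydrogen, H5. On the right, B5 is bonded to C3, next to the methyl group, and the former H5 is bonded to C2, which now has two hydrogens and a double bond to C3. The step drawn here, read from left to right, is a hydroboration of an alkyne by a free monomeric borane, boron and hydrogen adding to one side over four centres.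

Comparing the two sides, two bonds form, C3-B5 and C2-H5, and one breaks, B5-H5. The triple bond between C3 and C2 is drawn as a double bond on the right. Both oxygen groups stay on B5 as drawn, and the methyl group stays on C3. Note that each of these three bonds touches B5 or H5.

Two conventions for the numbers now: energies are given in electronic energy at B3LYP-D3(BJ)/def2-SVP in the gas phase and a barrier is counted from the complex of the two partners, unless something else is named. Also, the charges are IAO charges and the bond orders are of Wiberg's kind, in the IAO basis.

With that in hand, follow the path from the reactant end. Where does the transition state lie? The transition state lies at 49% of the stretch of the path in which the bonds change. The bonds to look at there are C3-B5, C2-H5 and B5-H5: 49% into the stretch of the path in which the bonds change, the electronic energy at B3LYP-D3(BJ)/def2-SVP in the gas phase stands at 21.9 kcal/mol above the complex of the two partners; C3-B5 is 1.74 Å long (bond order 0.58), C2-H5 is 1.73 Å long (0.16), B5-H5 is 1.25 Å long (0.72). The step carries a barrier that comes to 21.9 kcal/mol in electronic energy above the complex of the two partners at B3LYP-D3(BJ)/def2-SVP in the gas phase. Beside it stands a barrier that comes to 23.2 kcal/mol in electronic energy above the complex of the two partners at ωB97M-V/def2-TZVP//B3LYP-D3(BJ)/def2-SVP in the gas phase.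

Now the two new bonds. Which of them has come further at the transition state? At the transition state, C2-H5 is less advanced than C3-B5. How do C3-B5 and B5-H5 compare at that same point? C3-B5 is further along than B5-H5 at the transition state. Is the transition state early or late? Early or late is judged here by the bond orders: on average the three forming and breaking bonds have come 33% of their way at the transition state (early under 40%, late over 60%), which makes it early; the place on the way, in per cent of the stretch, is a second measure. Do the bonds change together or one after the other? Along the path C2-H5 lags behind C3-B5. Bond by bond, C3-B5 reaches half of its change at 45% of the stretch of the path in which the bonds change, C2-H5 reaches half of its change at 63% of that stretch, and B5-H5 reaches half of its change at 60% of that stretch. The path runs in one stage.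

Next, turn to H5, the atom passing from B5 to C2: 98% into the stretch of the path in which the bonds change, the electronic energy at B3LYP-D3(BJ)/def2-SVP in the gas phase stands at 12.7 kcal/mol below the complex of the two partners; C3-B5 is 1.52 Å long (bond order 0.94), C2-H5 is 1.11 Å long (0.91), B5-H5 is 2.07 Å long (0.04). From the point at 98% of that stretch the energy has 30.8 kcal/mol yet to fall to the minimum at the product end of the path. The step as drawn carries a reaction energy of -43.5 kcal/mol in electronic energy between the minima at the two ends of the path at B3LYP-D3(BJ)/def2-SVP in the gas phase.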